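The drawn structures set the case: `c1(-c2ccc3c(c2)cccc3)nc2cc(ccc2nc1C)NC[C:4]#[CH:5].C1(CCCCC1)[N:6]=[N+:9]=[N-:2]>>Cc1c(nc2cc(NC[c:4]3[n:6](C4CCCCC4)[n:9][n:2][cH:5]3)ccc2n1)-c1cc2c(cc1)cccc2`. On the left stands the substrate, a quinoxaline ring system that carries a methyl group, a naphthyl group and a secondary amine nitrogen. From that nitrogen a methylene group reaches the alkyne carbon C4, and C4 is triple-bonded to the terminal carbon C5, which bears the one alkyne hydrogen. The cyclohexyl azide supplies a chain of three nitrogens, with N6 on the cyclohexyl ring, N9 in the middle and N2 at the terminus. In the product C5-N2 and C4-N6 are the new bonds. The cyclohexyl ring on N6 and the methylene arm on C4 stand on neighbouring ring atoms.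

Read left to right, the step is a cycloaddition of an azide to a terminal alkyne that gives the 1,5-triazole.

The forecaster was given the structures, the changing bonds, the method and the questions, and no number. The forecaster reasoned that the alkyne was not activated. It reasoned that the saturated methylene would keep the ring and the amine nitrogen out of conjugation with the triple bond. The barrier should therefore be the ordinary one for an unactivated alkyne, with the main cost in bending both partners out of their linear shapes. The forecaster thought that the large aromatic surface and the amine hydrogen could hold the azide in the reactants. It reasoned that much of that contact would be lost at the saddle point, adding to the barrier. A small further penalty was expected from placing the secondary cyclohexyl group next to the substituted alkyne carbon. For the two new bonds, the forecaster expected C4-N6 to be slightly the shorter, since N6 should carry the larger orbital coefficient in the frontier interaction. Contact between the cyclohexyl ring and the propargylic arm was expected to oppose this, so the asymmetry should be small.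

OrbMol v2 (a neural network potential) produced structures and energies. The potential mimics ωB97M-V/def2-TZVPD. A small network trained on similar steps at the potential's target DFT level corrected geometries and energies alike. Energies are gas-phase electronic energy, counted from the complex of the two partners. For the step as drawn, the computation finds an energy of reaction of -68.2 kcal/mol from start to end of the path. The transition state stands behind a 25.4 kcal/mol barrier. The blind forecast of 25.0 kcal/mol for the barrier ended up 0.4 kcal/mol too low. Just one starting arrangement and conformer of the partners was followed.

Now the structure of the transition state. GFN2-xTB yielded charges and Wiberg bond orders. The alkyne carbons show a C5-C4 bond order of 2.57 in the transition structure. The azide chain shows an N6-N9 bond order of 1.48 and an N9-N2 bond order of 2.05.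

Now the bond at the terminal carbon. The product has C5-N2 of length 1.35 Å at the product end of the path. The optimised saddle point has a C5-N2 bond order of 0.30 at the transition state and a C5-N2 distance of 2.09 Å at the transition state. The guess of 2.18 Å for C5-N2 proved 0.09 Å too long.

The bond at the substituted carbon remains. The product has C4-N6 of length 1.36 Å at the product end. The saddle point has a C4-N6 bond order of 0.24 at the transition state and a C4-N6 distance of 2.17 Å in the transition structure. The guess of 2.10 Å for C4-N6 was 0.07 Å too short.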